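`F/[CH:9]=[CH:4]/[CH:5]=[CH2:6].O=C1C=CC(=O)[CH:3]=[C:8]1Cl`

Two carbon-carbon bonds have to be made in this step: C6-C3 forms and C9-C8 forms, joining the diene `[CH2:6]=[CH:5]/[CH:4]=[CH:9]/F` to the chlorinated ring alkene of `O=C1C=CC(=O)[C:8](Cl)=[CH:3]1`. No bond breaks outright. Within the diene, C6-C5 drops to a single bond and C4-C9 drops to a single bond, while C5-C4 rises to a double bond; in the quinone partner, C3-C8 drops to a single bond. The fluorine stands on C9 and the chlorine on C8, so one of the two new bonds links the two halogen-bearing carbons, and the product `O=C1C=CC(=O)[C@@]2(Cl)[C@@H](F)C=CC[C@@H]12` carries them on neighbouring ring atoms. At the transition state the reacting atoms form a ring of six atoms, in the endo arrangement.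

How high is the barrier of this saddle point, and how does the answer depend on the kind of energy in which it is quoted? A convention comes before any value: unless something else is named, an energy here is an electronic energy at ωB97M-V/def2-TZVP on geometries from B3LYP-D3(BJ)/def2-SVP in the gas phase, and a barrier is counted from the separated molecules. For the bare quantity, the calculation finds a barrier in electronic energy above the separated molecules at ωB97M-V/def2-TZVP//B3LYP-D3(BJ)/def2-SVP in the gas phase that comes to 14.4 kcal/mol.

The vibrational terms then enter one at a time. As for zero-point energy, going from electronic energy to electronic energy with zero-point energy at B3LYP-D3(BJ)/def2-SVP in the gas phase raises the barrier, counted from the separated molecules, by 1.7 kcal/mol. The thermal terms come next, and going from electronic energy to enthalpy at B3LYP-D3(BJ)/def2-SVP in the gas phase moves the barrier, counted from the separated molecules, by 0.9 kcal/mol, which counts as about the same. With these included, the computed result is a barrier in enthalpy above the separated molecules at ωB97M-V/def2-TZVP//B3LYP-D3(BJ)/def2-SVP in the gas phase that comes to 15.3 kcal/mol.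

What does the passage to free energy do for a step in which two molecules become one? According to the frequencies, going from electronic energy to free energy (harmonic, 1 atm) at B3LYP-D3(BJ)/def2-SVP in the gas phase raises the barrier, counted from the separated molecules, by 15.3 kcal/mol. The same saddle point thereby shows a barrier in free energy (harmonic, 1 atm) above the separated molecules at ωB97M-V/def2-TZVP//B3LYP-D3(BJ)/def2-SVP in the gas phase that comes to 29.7 kcal/mol.

The standard state is a further choice of convention. Referred to the other one, the optimised structures yield a barrier in free energy (harmonic, 1 M) above the separated molecules at ωB97M-V/def2-TZVP//B3LYP-D3(BJ)/def2-SVP in the gas phase that comes to 27.8 kcal/mol.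

There remains the handling of soft vibrations. In the treatment after Grimme, the entropy of each vibration is interpolated between that of a harmonic oscillator and that of a free rotor, moving toward the rotor as the vibration softens, while zero-point energy and enthalpy remain harmonic. Under this treatment, going from electronic energy to free energy (low modes after Grimme, 1 atm) at B3LYP-D3(BJ)/def2-SVP in the gas phase raises the barrier, counted from the separated molecules, by 15.8 kcal/mol. The quantity quoted for the step is then a barrier in free energy (low modes after Grimme, 1 atm) above the separated molecules at ωB97M-V/def2-TZVP//B3LYP-D3(BJ)/def2-SVP in the gas phase that comes to 30.1 kcal/mol.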